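In `c1(C)ccccc1/[CH:4]=[CH:7]/C(=O)N[C@H]1CC[C@@H](CC1)O.[CH:8]1=[CH:9]C[CH:3]=[CH:1]1.FC(c1cc(NC(Nc2cc(cc(c2)C(F)(F)F)C(F)(F)F)=S)cc(c1)C(F)(F)F)(F)F>>[C@H]1(O)CC[C@@H](CC1)NC(=O)[C@H:7]1[C@@H:4]([C@H:3]2[CH:1]=[CH:8][C@@H:9]1C2)c1ccccc1C.FC(F)(F)c1cc(C(F)(F)F)cc(c1)NC(=S)Nc1cc(C(F)(F)F)cc(c1)C(F)(F)F`, the bonds C4-C3 and C7-C9 have to form. In the substrate, C4-C7 becomes single. In the cyclopentadiene, C3-C1 and C8-C9 each drop to a single bond, and C1-C8 becomes a double bond. No pair of atoms loses its bond altogether in the drawing. The reaction is a Diels-Alder reaction of an unsaturated carbonyl compound with a thiourea beside it.

The reacting atoms carry different groups. C4 bears an aryl ring with a methyl group beside the point of attachment, and C7 bears the amide carbonyl group, whose nitrogen carries a cyclohexane ring with a hydroxyl group. C3 and C9 are each bonded to the methylene carbon of the cyclopentadiene, and in the product that carbon bridges them. The diaryl thiourea is drawn unchanged on both sides; each of its nitrogens bears a hydrogen and an aryl ring with two trifluoromethyl groups. With unlike groups on C4 and C7, do the new bonds have equal lengths at the transition state? Do they carry equal bond orders? Behind both energies and geometries stands OrbMol v2 (a neural network potential). The potential mimics ωB97M-V/def2-TZVPD. Geometries and energies both carry a correction from a small network trained on related steps at the potential's target DFT level.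

Which of C4-C3 and C7-C9 is the shorter contact at the saddle point? C4-C3 at the saddle, 2.16 Å, is shorter than C7-C9, 2.25 Å. Against these stand a C4-C3 distance of 1.57 Å at the path's end and a C7-C9 distance of 1.57 Å at the path's end.

Wiberg bond orders stem from GFN2-xTB. How much bond character do the two new contacts carry? The calculation yields a C4-C3 bond order of 0.34 at the saddle and a C7-C9 bond order of 0.29. And what of the bonds that lose or gain order? The alkene unit of the substrate has a C4-C7 bond order of 1.43. In the cyclopentadiene, the computed structure shows a C3-C1 bond order of 1.45, a C1-C8 bond order of 1.40 and a C8-C9 bond order of 1.47.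

What does it cost to reach this structure, and what does the step return? Values are gas-phase electronic energy, measured from the starting minimum; in that minimum the molecules form one complex. For this step the computation returns a 21.2 kcal/mol barrier. Across the step as a whole, the computed result is a -19.5 kcal/mol reaction energy, from the first minimum to the last, with the products together as one complex. The barrier starts from one conformer and arrangement of the partners, and a lower one may exist. The drawing leaves out a hydrogen bond from a hydrogen on nitrogen of the diaryl thiourea to a carbonyl oxygen, present at all three points. The carbonyl group on the alkene lies under the diene (endo), and the other approach is not told here.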